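Two bonds have to be made across `CC[N+:2](=[CH2:1])[O-:4].CO/[CH:9]=[CH:7]/C>>CC[N:2]1[CH2:1][C@@H:7](C)[C@H:9](OC)[O:4]1`: C1-C7 forms and O4-C9 forms. In the drawing no bond is broken outright: C1-N2 drops to a single bond and C7-C9 drops to a single bond. Reading the left side, C1 is a methylene end bonded to N2, which bears the positive formal charge and carries the ethyl group and O4, the oxygen with the negative formal charge. On the alkene, C9 carries the methoxy group and C7 carries the methyl group. The product is a ring of five atoms, N2, C1, C7, C9 and O4, with the methoxy group on C9, next to O4. As drawn, from left to right, this step is a 1,3-dipolar cycloaddition of a nitrone to an alkene.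

The calculation's saddle point has the reacting atoms in a ring of five atoms, and it is exo, with the methyl group as the reference. That saddle point and the minima on both sides were optimised at B3LYP-D3(BJ)/def2-SVP, and each other level here is a single point on those geometries. Anyone who reads a single barrier in a paper has plain questions to ask. How high is this saddle point at each level? What does the reaction energy come to at each? How far apart do the levels put the barrier, and what does the dispersion term do to it? Here the level is B3LYP-D3(BJ)/def2-SVP in the gas phase, energies are told in electronic energy and a barrier is measured from the separated molecules, save where something else is named.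

The starting figure is a barrier of 7.9 kcal/mol above the separated molecules, in electronic energy at B3LYP-D3(BJ)/def2-SVP in the gas phase. The first single point brings a barrier of 16.0 kcal/mol above the separated molecules, in electronic energy at B3LYP/6-31G(d)//B3LYP-D3(BJ)/def2-SVP in the gas phase. The single point with the other basis set brings a barrier of 16.1 kcal/mol above the separated molecules, in electronic energy at B3LYP/def2-SVP//B3LYP-D3(BJ)/def2-SVP in the gas phase. The last single point brings a barrier of 15.9 kcal/mol above the separated molecules, in electronic energy at ωB97X-D/def2-TZVP//B3LYP-D3(BJ)/def2-SVP in the gas phase.

Now the two ends of the step, in the same order of levels. The geometry's own level has a reaction energy that comes to -34.7 kcal/mol between the separate, relaxed molecules of the two sides, in electronic energy at B3LYP-D3(BJ)/def2-SVP in the gas phase. The first single point has a reaction energy that comes to -30.4 kcal/mol between the separate, relaxed molecules of the two sides, in electronic energy at B3LYP/6-31G(d)//B3LYP-D3(BJ)/def2-SVP in the gas phase. Next stands a reaction energy that comes to -28.3 kcal/mol between the separate, relaxed molecules of the two sides, in electronic energy at B3LYP/def2-SVP//B3LYP-D3(BJ)/def2-SVP in the gas phase. The last entry is a reaction energy that comes to -35.1 kcal/mol between the separate, relaxed molecules of the two sides, in electronic energy at ωB97X-D/def2-TZVP//B3LYP-D3(BJ)/def2-SVP in the gas phase.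

Back to the barrier, and to the shifts against the geometry's own level. In electronic energy in the gas phase, the change from B3LYP-D3(BJ)/def2-SVP to B3LYP/6-31G(d)//B3LYP-D3(BJ)/def2-SVP raises the barrier, counted from the separated molecules, by 8.1 kcal/mol. For the last single point, in electronic energy in the gas phase, the change from B3LYP-D3(BJ)/def2-SVP to ωB97X-D/def2-TZVP//B3LYP-D3(BJ)/def2-SVP raises the barrier, counted from the separated molecules, by 8.0 kcal/mol. And the dispersion term? At B3LYP-D3(BJ)/def2-SVP, in electronic energy, the D3(BJ) dispersion term lowers the barrier, counted from the separated molecules, by 8.2 kcal/mol.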